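Look at the groups, and read them off the reaction as drawn, `C[C:9](C[CH:1]=[O:3])([OH:4])[CH2:7]O>>C[C:9](C[CH:1]([OH:3])[CH2:7]O)=[O:4]`. What sits at the reacting atoms? C9 is the carbon of a tertiary alcohol: it bears the hydroxyl oxygen O4 with its hydrogen H4, a hydroxymethyl group through C7, a methyl group and a methylene link. That methylene link leads to C1, the carbon of an aldehyde group, with O3 as its oxygen. The bonds that change in this step: a carbon-carbon bond forms, a hydrogen-oxygen bond forms, a carbon-carbon bond breaks, a hydrogen-oxygen bond breaks, a carbon-oxygen single bond becomes a double bond and a carbon-oxygen double bond becomes a single bond; the members of its class, steps that start from one molecule, drawn from two public data sets and recomputed here, share this pattern. Of a structure only the changing bonds, and which of them have an atom in common, decide on membership; 10 non-hydrogen atoms is the largest member's size. Now, what happens between the named atoms? The hydroxymethyl group leaves C9 and ends up on C1: C9-C7 breaks and C7-C1 forms. And where does H4 go? It passes from one oxygen to the other: O4-H4 breaks and O3-H4 forms. C9-O4 rises to a double bond, and C1-O3 drops to a single bond. At the saddle point, the reacting atoms form a ring of six atoms. What is new in the product, then? C9 is now the carbon of a ketone, and C1 now bears the hydroxyl group of O3 and the hydroxymethyl group, which makes the product a diol as well as a ketone. The geometries come from B3LYP-D3(BJ)/def2-SVP; the barriers, electronic energies in the gas phase, count from the minimum at the reactant end of the path. At M06-2X/def2-TZVP this step's barrier is 67.6 kcal/mol, at ωB97M-V/def2-TZVP 68.0 kcal/mol: a move by +0.4 kcal/mol. The 178 steps of its class computed alike show +0.4 kcal/mol in the median for that change, eight of ten between -0.5 kcal/mol and +2.2 kcal/mol: this step lies inside that span. A small median move, +0.4 kcal/mol: the allowance is what to mind; the barrier at ωB97M-V/def2-TZVP of a next step computed alike is estimated by its barrier at M06-2X/def2-TZVP with the class's median added, give or take 1.8 kcal/mol: eight of ten or more of the counted steps lay inside. Left as it stands, this step's 67.6 kcal/mol at M06-2X/def2-TZVP lies 0.4 kcal/mol from its barrier at ωB97M-V/def2-TZVP; the class's median added gives a sum of 68.0 kcal/mol, 0.0 kcal/mol away: within the allowance. This step is one of the 178 steps counted.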